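In `CC(C)[C:4](/[CH:9]=[N:3]/C)=[C:2](\C)[CH3:1]>>CC(C)/[C:4](=[CH:9]/[NH:3]C)[C:2](C)=[CH2:1]` the bonds to make and break are plain: H1-N3 forms and H1-C1 breaks. H1 starts on C1, a methyl carbon attached to C2. C2 is double-bonded to C4, which carries an isopropyl group and C9, and C9 is double-bonded to N3, which carries a methyl group. The chain from donor end to receiving end runs C1, C2, C4, C9, N3. Reading across to the product, C1-C2 rises to a double bond, C2-C4 drops to a single bond, C4-C9 rises to a double bond and C9-N3 drops to a single bond.

As drawn, from left to right, this step is a [1,5] sigmatropic shift of hydrogen from a methyl group, cis to the imine carbon and facing the lone pair of nitrogen, to the nitrogen of a 1-azadiene, giving a dienamine.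

The saddle point and the minima on both sides were optimised at B3LYP-D3(BJ)/def2-SVP, and each other level here is a single point on those geometries. Two questions matter to someone planning around a figure like this. How high is the barrier for moving H1 across that chain? And how far does the figure differ from one level to the next?

One convention comes before any energy: unless something else is named, an energy here is an electronic energy at B3LYP-D3(BJ)/def2-SVP in the gas phase, and a barrier is counted from the reactant at its lowest located minimum. Moving H1 from C1 to N3 meets a 24.0 kcal/mol barrier in electronic energy above the reactant at its lowest located minimum at B3LYP-D3(BJ)/def2-SVP in the gas phase. Comparing reactant and product, the calculation finds a reaction energy of 2.7 kcal/mol in electronic energy between the separate, relaxed molecules of the two sides at B3LYP-D3(BJ)/def2-SVP in the gas phase. Those two figures are my reference pair. The geometries now stay as they are, and only the energy is taken again.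

I will go through the levels by name, and the basis set stays in place for the next one. Next comes a 24.5 kcal/mol barrier in electronic energy above the reactant at its lowest located minimum at B3LYP/def2-SVP//B3LYP-D3(BJ)/def2-SVP in the gas phase. The two ends of the step carry a reaction energy of 3.2 kcal/mol in electronic energy between the separate, relaxed molecules of the two sides at B3LYP/def2-SVP//B3LYP-D3(BJ)/def2-SVP in the gas phase. Set beside the reference, going from B3LYP-D3(BJ)/def2-SVP to B3LYP/def2-SVP//B3LYP-D3(BJ)/def2-SVP, in electronic energy in the gas phase, moves the barrier, counted from the reactant at its lowest located minimum, by 0.5 kcal/mol, which counts as about the same.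

Now both parts of the name change, method and basis set. The hydrogen shift here meets a 23.5 kcal/mol barrier in electronic energy above the reactant at its lowest located minimum at PBE0-D3(BJ)/def2-TZVP//B3LYP-D3(BJ)/def2-SVP in the gas phase. Its two ends carry a reaction energy of 2.4 kcal/mol in electronic energy between the separate, relaxed molecules of the two sides at PBE0-D3(BJ)/def2-TZVP//B3LYP-D3(BJ)/def2-SVP in the gas phase. Going from B3LYP-D3(BJ)/def2-SVP to PBE0-D3(BJ)/def2-TZVP//B3LYP-D3(BJ)/def2-SVP, in electronic energy in the gas phase, moves the barrier, counted from the reactant at its lowest located minimum, by 0.5 kcal/mol, which counts as about the same.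

One name remains, again with its own method and its own basis set. The step now meets a 26.8 kcal/mol barrier in electronic energy above the reactant at its lowest located minimum at M06-2X/6-311+G(d,p)//B3LYP-D3(BJ)/def2-SVP in the gas phase. Between its two ends stands a reaction energy of 1.7 kcal/mol in electronic energy between the separate, relaxed molecules of the two sides at M06-2X/6-311+G(d,p)//B3LYP-D3(BJ)/def2-SVP in the gas phase. Going from B3LYP-D3(BJ)/def2-SVP to M06-2X/6-311+G(d,p)//B3LYP-D3(BJ)/def2-SVP, in electronic energy in the gas phase, raises the barrier, counted from the reactant at its lowest located minimum, by 2.8 kcal/mol.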